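Which bonds have to be made, and which broken, in `CCC(=O)c1cccc([C:9]#[N+:6][S-:1])c1.Cl[C:3]#[CH:4]>>CCC(=O)c1cccc(-[c:9]2[n:6][s:1][cH:4][c:3]2Cl)c1`?

C9-C3 and S1-C4 have to be made: two new bonds, each joining an end of one molecule to an end of the other.

The step drawn here, read from left to right, is a 1,3-dipolar cycloaddition of a nitrile sulfide to an alkyne.

Start on the left with `CCC(=O)c1cccc([C:9]#[N+:6][S-:1])c1`. Its reacting chain runs C9, N6, S1: C9 is triple-bonded to N6, N6 carries a formal positive charge, and S1, at the end of the chain, carries a formal negative charge. C9 is attached to a benzene ring, and that ring bears a propanoyl group, a ketone with an ethyl group on its carbonyl carbon, in the meta position to C9. The partner, `[CH:4]#[C:3]Cl`, is a two-carbon alkyne: C3 bears chlorine, C4 bears hydrogen, and a triple bond joins C3 and C4.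

On the right stands `CCC(=O)c1cccc(-[c:9]2[n:6][s:1][cH:4][c:3]2Cl)c1`, a single neutral molecule built from both. C9-C3 joins the carbon of the nitrile sulfide to the chlorine-bearing carbon, and S1-C4 joins the sulfur to the carbon that bears hydrogen. A five-membered ring closes, running C9, N6, S1, C4, C3 and back to C9, with sulfur and nitrogen bonded side by side: an isothiazole. The formal charges on N6 and S1 are gone from the drawing. N6 and S1 bear no substituent, while C9 keeps its aryl group. No bond between two atoms is lost outright; C9-N6 and C3-C4, triple bonds on the left, are ring bonds on the right.

Electronic energies in the gas phase are used throughout; both levels are run on one set of geometries, from B3LYP-D3(BJ)/def2-SVP; by reaction energy is meant the difference between the separate, relaxed molecules of the two sides. The reaction energy of this step is -84.9 kcal/mol at B3LYP-D3(BJ)/def2-SVP, -82.3 kcal/mol at B3LYP-D3(BJ)/def2-TZVP, a shift of +2.6 kcal/mol. In this class, with 396 steps counted, the same change of level shifts the reaction energy by +3.0 kcal/mol in the median, by +1.8 kcal/mol to +4.3 kcal/mol in eight of ten; among those counted, this step lies inside that span. Given a further step of the class, the estimate of the reaction energy at B3LYP-D3(BJ)/def2-TZVP is the value at B3LYP-D3(BJ)/def2-SVP plus 3.0 kcal/mol; the margin is 1.3 kcal/mol, as far as that span reaches from the median; the margin tells how well the one level can stand in for the other in this class, not how accurate either is. For this step the rule yields -84.9 kcal/mol plus 3.0 kcal/mol, that is -81.9 kcal/mol, against -82.3 kcal/mol at B3LYP-D3(BJ)/def2-TZVP, a gap of 0.4 kcal/mol, inside the margin.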